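Student: When hydroxide meets this sulfonium cation at its ethyl carbon, how high is the barrier, and what does the transition state look like?

Tutor: Let me begin with what a forecaster thought on seeing nothing but the drawn structures. The forecaster pictured a backside displacement at a saturated carbon. It reasoned that an anion carrying a whole negative charge would be a potent attacker on a cation carrying a whole positive charge. The forecaster argued that the pull between the two opposite charges would already be spent once the ions sit side by side. The remaining climb, it reasoned, should come from stretching the bond between carbon and sulfur and from freeing the oxygen lone pair for the attack. The forecaster judged the sulfur group to be an excellent leaving group, since it would depart as a neutral and stable thioether. It thought that the carbon-sulfur bond would be long and weak from the start. The forecaster assumed that the methyl group next to the attacked carbon would get in the way only slightly. It expected the step to release a great deal of free energy, because two ions would become two neutral molecules. From all this the forecaster concluded that the barrier should be easy to cross. It inferred that the transition state would come early, with the breaking bond stretched only somewhat and the forming bond still long.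

Now to the molecules themselves and to what the calculation says about them. The whole reaction is `[OH-:5].C[CH2:3][S+:8](C)C>>C[CH2:3][OH:5].C[S:8]C`. To fix the names, partner A is `[OH-:5]`, which bears O5, and partner B is `C[CH2:3][S+:8](C)C`, which bears C3 and S8. Reading the drawing, O5-C3 forms and C3-S8 breaks, and the products are `CCO` and `CSC`. On the course of the reaction, the path has a single stage.

Take the geometry bond by bond. The bond to sulfur starts with a C3-S8 distance of 1.83 Å at the reactant end of the path. At the saddle point the optimised structure has a C3-S8 distance of 2.25 Å at the transition state. The forecast of 2.25 Å for C3-S8 was exactly right, which counts as a hit. The new bond to oxygen will end with an O5-C3 distance of 1.43 Å at the product end of the path. On the way there the calculation finds an O5-C3 distance of 2.23 Å at the transition state. Concerning that distance, the forecast of 2.15 Å for O5-C3 was 0.08 Å too short, which counts as a hit. The three reacting atoms enclose an angle O5-C3-S8 of 162° at the transition state.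

Lengths are one view of the saddle point; the electrons give another. A word on definitions: bond orders are Wiberg bond orders in the IAO basis and charges are IAO charges, at B3LYP-D3(BJ)/ma-def2-SVP (with p functions on hydrogen). The oxygen carries -1.20 e on O5 at the reactant end of the path and -1.05 e on O5 at the transition state. The sulfur carries 0.74 e on S8 at the reactant end of the path and 0.39 e on S8 at the transition state. Counted over whole molecules, partner A has given up 0.25 e of charge at the transition state. The bond orders come out as an O5-C3 bond order of 0.31 at the transition state and a C3-S8 bond order of 0.54. Expressed as progress, O5-C3 has covered 30% of the way to its product bond order, and C3-S8 has covered 43% of the way to its product bond order. In the mean, the two forming and breaking bonds have made 37% of their change in bond order on average. On where the saddle point lies along the path, the blind forecast that the transition state would be early holds: the saddle point is early.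

That leaves the energies, which is what you asked about at the outset. The convention is this: energies are given in free energy (harmonic, 1 atm) at ωB97M-V/def2-TZVP//B3LYP-D3(BJ)/ma-def2-SVP (with p functions on hydrogen) in a conductor-like polarizable continuum model of acetonitrile, unless something else is named, and a barrier is counted from the complex of the two partners; the geometries were optimised in that medium too. Across the whole step the computed profile has a reaction energy in free energy (harmonic, 1 atm) between the minima at the two ends of the path at ωB97M-V/def2-TZVP//B3LYP-D3(BJ)/ma-def2-SVP (with p functions on hydrogen) in a conductor-like polarizable continuum model of acetonitrile that comes to -37.3 kcal/mol. The cost of reaching the saddle point geometry can be split between the two molecules: the electronic distortion energy of partner A at B3LYP-D3(BJ)/ma-def2-SVP (with p functions on hydrogen) in a conductor-like polarizable continuum model of acetonitrile, 0.0 kcal/mol, is smaller than that of partner B, 18.3 kcal/mol. Against that cost stands an electronic interaction energy of -7.4 kcal/mol between the two distorted partners at the transition state at B3LYP-D3(BJ)/ma-def2-SVP (with p functions on hydrogen) in a conductor-like polarizable continuum model of acetonitrile. Beside these two stands a barrier of 11.0 kcal/mol in electronic energy above the separated molecules at B3LYP-D3(BJ)/ma-def2-SVP (with p functions on hydrogen) in a conductor-like polarizable continuum model of acetonitrile. The answer to your question, finally, is a barrier of 19.8 kcal/mol in free energy (harmonic, 1 atm) above the complex of the two partners at ωB97M-V/def2-TZVP//B3LYP-D3(BJ)/ma-def2-SVP (with p functions on hydrogen) in a conductor-like polarizable continuum model of acetonitrile. The blind forecast of 8.0 kcal/mol for the barrier in free energy (harmonic, 1 atm) above the complex of the two partners at ωB97M-V/def2-TZVP//B3LYP-D3(BJ)/ma-def2-SVP (with p functions on hydrogen) in a conductor-like polarizable continuum model of acetonitrile was 11.8 kcal/mol too low.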